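Straight off the drawing, `CC(=O)[N-:9]/[N+:3](C)=[N:4]/C.C/[CH:8]=[CH:1]/CC#N>>CC(=O)[N:9]1[N:3](C)[N:4](C)[C@H:8](C)[C@H:1]1CC#N`, the groups at the reacting atoms: an acetyl group on N9, a methyl group on N3, a methyl group on N4, a methyl group on C8 and a cyanomethyl group on C1. As drawn, from left to right, this step is a 1,3-dipolar cycloaddition of an azimine to an alkene.

The azimine, `C/[N:4]=[N+:3](\C)[N-:9]C(C)=O`, is an open chain of three nitrogen atoms: N9, N3 and N4. N9 is an end of that chain; it carries the formal negative charge and is bonded to the carbonyl carbon of the acetyl group. N3, the middle atom, carries the formal positive charge and has a double bond to N4, the other end of the chain. The alkene, `C/[CH:8]=[CH:1]/CC#N`, has its double bond between C8 and C1, with the two substituents drawn trans. A methylene carbon stands between C1 and the cyano group. The carbonyl group and the cyano group are drawn the same on both sides of the arrow.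

Two bonds form in this step, N4-C8 and N9-C1, one at each end of the nitrogen chain. N4-N3 drops to a single bond, and C8-C1 drops to a single bond. N3-N9 is drawn single on both sides. The transition state in the calculation is endo, and in it the reacting atoms form a ring of five atoms.

New in the product is a saturated five-membered ring with three nitrogen atoms in a row and two carbon atoms. C8 now bears N4 and C1 now bears N9, both carbons are drawn as stereocentres, and the drawing has no formal charges left.

Barriers from the separated molecules, in electronic energy, in the gas phase, on geometries optimised at B3LYP-D3(BJ)/def2-SVP. From B3LYP-D3(BJ)/def2-SVP to ωB97M-V/def2-TZVP this step's barrier goes from 6.7 kcal/mol to 14.4 kcal/mol: by +7.7 kcal/mol. In its class, 154 steps computed alike, the same change comes to +7.6 kcal/mol in the median and to between +5.4 kcal/mol and +9.5 kcal/mol in eight of ten: this step lies inside that span. Add the class's median to a barrier at B3LYP-D3(BJ)/def2-SVP: in eight of ten or more of these steps the sum lay within 2.2 kcal/mol of the barrier at ωB97M-V/def2-TZVP; on a next step of the class allow for as much. For this step too the sum came within the allowance: 14.3 kcal/mol, 0.1 kcal/mol from its barrier at ωB97M-V/def2-TZVP.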